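Which bonds have to be made and broken in `C/[CH:7]=[CH:1]/[CH2:8][CH2:4]/[CH:3]=[CH:2]/OC(F)(F)F>>C[C@@H:7]([CH:1]=[CH2:8])[C@@H:2](OC(F)(F)F)[CH:3]=[CH2:4]`?

The step drawn here, read from left to right, is a Cope rearrangement.

C7-C2 forms and C8-C4 breaks. That makes one new carbon-carbon bond and one carbon-carbon bond lost. Reactant and product are isomers: no atom enters and none leaves.

What does the reactant carry at these atoms? The six carbons C7, C1, C8, C4, C3 and C2 run in one open chain. C7 bears a methyl group and one hydrogen, and it is double-bonded to C1. C1 bears one hydrogen and is joined to the methylene carbon C8. C8 is joined to a second methylene carbon, C4, and C4 to C3. C3 bears one hydrogen and is double-bonded to C2. C2 bears one hydrogen and an oxygen, and that oxygen carries a trifluoromethyl group. Both double bonds are drawn trans.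

What becomes of the double bonds? C7-C1 drops to a single bond, and C3-C2 drops to a single bond. C1-C8 rises to a double bond, and C4-C3 rises to a double bond.

What shape do the reacting atoms take on the way? At the saddle point the six reacting atoms form a ring, and that ring is a chair.

What is new in the product? C7 and C2 are now bonded to each other, and each bears a vinyl group, with C8 and C4 as its methylene ends. Both C7 and C2 are drawn as stereocentres.

The geometries come from B3LYP-D3(BJ)/def2-SVP; the barriers, electronic energies in the gas phase, count from the reactant at its lowest located minimum.

At B3LYP-D3(BJ)/def2-SVP this step's barrier is 34.1 kcal/mol, at B3LYP-D3(BJ)/def2-TZVP 34.1 kcal/mol: a move by 0.0 kcal/mol.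

Over 506 steps of the class, computed alike, that change has a median of -0.3 kcal/mol; its middle eight tenths run from -1.0 kcal/mol to +0.7 kcal/mol: this step lies inside that span.

A small median move, -0.3 kcal/mol: on a next step of this class computed alike allow for 1.0 kcal/mol around the barrier at B3LYP-D3(BJ)/def2-SVP with the median added: so near the sum came to the barrier at B3LYP-D3(BJ)/def2-TZVP in eight of ten or more of these steps.

For this step too the sum came within the allowance: 33.8 kcal/mol, 0.3 kcal/mol from its barrier at B3LYP-D3(BJ)/def2-TZVP.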